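Every bond in this molecule stays in place through the step, and the pyrrole core, with its fluorophenyl, pyridine and piperidine groups, looks alike on both sides of it.

`[NH:3]1[CH2:4][CH2:7][NH:6][CH2:5][C@@H:2]1[CH2:8]N1CCC(c2cc(c(-c3ccc(cc3)F)[nH]2)-c2ccncc2)CC1`

What happens here is a piperazine ring passing out of its chair. The ring runs C2-C5-N6-C7-C4-N3, and N3 joins back onto C2. Both geometries and energies rest on OrbMol v2, which is a neural network potential. Among the ring carbons, only C2 carries a group: C8, a methylene that leads to the piperidine nitrogen and, through that ring, out to the pyrrole with its aryl neighbours. C4, C5 and C7 are plain methylenes. N3 holds H3, and N6 holds H6, and N3 sits beside the substituted carbon while N6 sits one carbon away from it.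

The drawing leaves the folding open. Which way do C8, H6 and H3 point at the start? The chair is the one in which C8 on C2 is axial, H6 on N6 is axial and H3 on N3 is axial. The path starts from this chair, which need not be the lower one. Where does the ring go from there? From the chair the ring moves to a boat-like form. What do the ring nitrogens do along the way? At the top of the barrier the sum of the three bond angles at N3 comes to 332°; it is about 330° in the chair and about 330° in the boat-like form. The angle sum at N6 is about 335° in the chair, 342° at the top of the barrier and about 330° in the boat-like form. How deep does the pucker of the ring go? The ring's puckering amplitude moves from 0.50 Å through 0.53 Å at the top of the barrier to 0.74 Å. The potential approximates ωB97M-V in def2-TZVPD.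

What does the whole fold cost the ring? Gas-phase electronic energy is meant, counted from the starting minimum. The path takes a climb of 10.6 kcal/mol to the saddle point. One starting conformer underlies the barrier. The step ends 4.0 kcal/mol above its start. From the boat-like form, the ring faces a barrier of 6.6 kcal/mol for the way back. The inverted chair lies beyond this step and was not computed.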